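On seeing `C=[C:2]([CH:1]=O)/[C:9](C)=[CH:5]/O` beside `C=[C:2]=[C:9](C)[C@@H:5](O)[CH:1]=O`, the forecaster thought of a formyl group that wanders along a chain of three carbons. The drawn structures say what has to happen. C2-C1 breaks and C5-C1 forms. C1 is the formyl carbon, C5 the carbon that bears the hydroxyl group, and C9, with its methyl group, stands between C2 and C5. The reacting atoms C1, C2, C9 and C5 form a ring of four atoms at the transition state.

What would the migrating carbon look like on its way? The forecaster pictured C1 bridged between its origin C2 and its destination C5. It reasoned that the formyl group would be shared almost equally between the two carbons. The two partial bonds were therefore expected to be alike in length, and C2-C1 was expected to be slightly the longer of the two.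

Where on the way from reactant to product would the saddle point lie? The forecaster reasoned that a group shared in this manner should give a central transition state. It expected the allene to be incomplete there and the enol character to be still partly present.

How high would the barrier be? The forecaster thought that the hydroxyl oxygen on C5 would push electron density along the chain and would ease the departure of C1 from C2. It also reasoned, mistakenly, that C5 should thereby bond readily to the formyl carbon, though such donation makes C9, not C5, the nucleophilic carbon of the enol. Against this, the forecaster judged that making a cumulated pair of double bonds from a conjugated dienol would be costly. It expected the breaking of a bond to a carbonyl carbon to add to the cost, and its guess for the barrier was made with both sides in mind.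

Now to the geometry of the optimised saddle point, beginning with the bond that is made. In the calculation the product has C5-C1 at 1.52 Å at the product end of the path, and the saddle point shows C5-C1 at 1.74 Å at the transition state. On this distance, the forecast of 2.05 Å for C5-C1 is 0.31 Å longer than the calculated value.

The bond that is given up comes next. The reactant minimum starts with C2-C1 at 1.50 Å at the reactant end of the path, and the computed saddle point has C2-C1 at 1.76 Å at the transition state. The forecast of 2.15 Å for C2-C1 is 0.39 Å longer than the calculated value. Set side by side, C5-C1 at the transition state, 1.74 Å, and C2-C1, 1.76 Å, are about the same. The motion across the saddle point belongs to a single imaginary frequency of 731i cm-1.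

How far have the bonds come at that point? A word on terms is needed here: by bond order is meant the Wiberg bond order in the IAO basis, by charge the IAO charge, at B3LYP-D3(BJ)/def2-SVP. In these terms C5-C1 has made 64% of its change in bond order at the transition state, while C2-C1 has made 44% of its change in bond order. For the pair, on average the two forming and breaking bonds stand at 54% of their change in bond order. The chain beneath the migrating carbon shows a bond order of 1.23 for C9-C2 and a bond order of 1.09 for C9-C5. As to the place of the saddle point between the two minima, the blind forecast that the transition state would be central holds: the saddle point is central.

What does the passage cost? The convention for the energies is this: barriers are counted from the minimum at the reactant end of the path; unless something else is named they are given in electronic energy, in the gas phase, at M06-2X/def2-TZVP//B3LYP-D3(BJ)/def2-SVP. From one minimum to the other the step has a reaction energy in electronic energy between the minima at the two ends of the path at M06-2X/def2-TZVP//B3LYP-D3(BJ)/def2-SVP in the gas phase that comes to 15.5 kcal/mol. The climb to the four-membered arrangement of C1, C2, C9 and C5 comes out as a barrier in electronic energy above the minimum at the reactant end of the path at M06-2X/def2-TZVP//B3LYP-D3(BJ)/def2-SVP in the gas phase that comes to 65.9 kcal/mol. For this height, the blind forecast of 35.0 kcal/mol for the barrier in electronic energy above the minimum at the reactant end of the path at M06-2X/def2-TZVP//B3LYP-D3(BJ)/def2-SVP in the gas phase lies 30.9 kcal/mol under the calculated value.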